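The molecule is a cyclopentadiene: a five-membered carbon ring with two ring double bonds and one saturated ring carbon, which bears a hydrogen and an acetoxymethyl group. The product keeps ring and ester, with the hydrogen on the neighbouring ring carbon: `CC(=O)OC[C@H:4]1[CH:7]=[CH:5][CH:2]=[CH:3]1>>CC(=O)OC[C:4]1=[CH:7][CH:5]=[CH:2][CH2:3]1`. H4-C4 breaks and H4-C3 forms.

The IAO charges on the named atoms, at B3LYP-D3(BJ)/def2-SVP, in e, each at the reactant end of the path, at the transition state and at the product end: H4 0.16, 0.28, 0.16; C4 -0.12, -0.07, -0.01; C7 -0.15, -0.21, -0.15; C5 -0.15, -0.16, -0.16; C2 -0.15, -0.20, -0.14; C3 -0.16, -0.20, -0.25.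

H4 is the hydrogen that starts on the ring carbon carrying the acetoxymethyl group and ends in a ring methylene group; of the three places it is at the transition state that H4 is most positive: by 0.12 e against the reactant end of the path, by 0.12 e against the product end. Summed without regard to sign, the charge on the named atoms is larger at the transition state than at either end of the path.

In the drawing the two ring double bonds change places along the four-bond chain that joins C4 to C3 the long way round. C7-C5 drops to a single bond and C2-C3 drops to a single bond. C4-C7 rises to a double bond and C5-C2 rises to a double bond. The ester group and its methylene link to C4 are drawn the same on both sides of the arrow.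

Once more in the order reactant end of the path, transition state, product end, the bonds that change have these Wiberg orders (IAO basis, at B3LYP-D3(BJ)/def2-SVP): H4-C3 0.01, 0.41, 0.91; H4-C4 0.89, 0.44, 0.01; C4-C7 1.02, 1.33, 1.75; C5-C2 1.12, 1.44, 1.81; C7-C5 1.82, 1.47, 1.13; C2-C3 1.82, 1.38, 1.04.

C3 and C4 are direct neighbours in the ring, and H4 is bonded to one of them on each side of the arrow. H4-C3 makes up 53% of the stretching of the two forming and breaking bonds in the transition state's imaginary mode (1142i cm-1): the largest share.

For the passage of H4 from C4 to C3 the calculation gives a barrier of 25.0 kcal/mol in electronic energy above the reactant at its lowest located minimum at ωB97M-V/def2-TZVP//B3LYP-D3(BJ)/def2-SVP in the gas phase.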